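The ethyl member: `CC[C@@H:5]1[CH:4]=[CH:9][CH2:8][S@:6](=O)[O:7]1>>CC/[CH:5]=[CH:4]/[CH:9]=[CH2:8].O=[S:6]=[O:7]`

The 3-nitrophenyl member: `O=[N+]([O-])c1cccc([C@H:5]2[CH:4]=[CH:9][CH2:8][S@@:6](=O)[O:7]2)c1>>O=[N+]([O-])c1cccc(/[CH:5]=[CH:4]/[CH:9]=[CH2:8])c1.O=[S:6]=[O:7]`

As drawn, from left to right, either reaction is a retro-hetero-Diels-Alder loss of sulfur dioxide from a sultine to a diene.

Same in both members: the ring, so read that off the labels. It has six atoms, in the order C5, C4, C9, C8, S6, O7, and O7 is bonded back to C5. C4 and C9 share the ring's double bond, and C8 is a methylene carbon. S6 is bonded to C8 and O7 and carries a doubly bonded oxygen outside the ring. Two bonds break in both reactions, C8-S6 and C5-O7, and no bond forms between atoms that were unbonded. Along the carbon chain, C8-C9 rises to a double bond, C4-C5 rises to a double bond, and C9-C4 drops to a single bond. On the sulfur side, O7-S6 rises to a double bond.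

The one change is the group on C5, which also carries a hydrogen. In the ethyl member it is an ethyl group, bonded through its methylene carbon. In the 3-nitrophenyl member it is a phenyl ring bonded directly to C5, with a nitro group on that ring; one ring carbon lies between the carbon bearing the nitro group and the carbon bonded to C5. Either way the group stands directly on a reacting atom, an end of the breaking C5-O7 bond.

The products are sulfur dioxide, built from S6, O7 and the outside oxygen, and an open diene running from the methylene end C8 to C5, with the ethyl or 3-nitrophenyl group still on C5.

The zero of both barriers is the reactant at its lowest located minimum; the energies in both media rest on the geometries optimised in the gas phase; the kind of energy and the level stay the same throughout: electronic energy, at B3LYP-D3(BJ)/def2-SVP; two barriers that lie 1.0 kcal/mol or less apart count as too close to call.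

In the gas phase the calculation gives 19.8 kcal/mol for the ethyl member and 17.2 kcal/mol for the 3-nitrophenyl member; the 3-nitrophenyl member's is the lower by 2.6 kcal/mol.

For the ethyl member the barrier in a conductor-like polarizable continuum model of acetonitrile is 19.0 kcal/mol, for the 3-nitrophenyl member it is 16.5 kcal/mol; the gap is 2.5 kcal/mol, and the lower barrier is the 3-nitrophenyl member's.

The change from the gas phase to the conductor-like model of acetonitrile moves the ethyl member's barrier by -0.8 kcal/mol and the 3-nitrophenyl member's by -0.7 kcal/mol; the gap, the 3-nitrophenyl member's barrier less the ethyl member's, goes from -2.6 kcal/mol to -2.5 kcal/mol: a move of 0.1 kcal/mol.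

With 240 pairs of 221 reactions of this class counted, by size, the median move is 0.5 kcal/mol for a barrier and 0.3 kcal/mol for a gap, and eight gaps of ten move by 0.7 kcal/mol or less; where the gap is called in the gas phase, in 117 pairs, the order holds in the conductor-like model of acetonitrile in 109, turns in none and is too close to call in 8; this pair is among those counted.

Should a further pair of this class come up, the gap in the conductor-like model of acetonitrile is estimated as the gap in the gas phase, plus or minus 0.7 kcal/mol in eight cases of ten; a barrier by itself moves by 0.5 kcal/mol in the median, more than a gap (0.3 kcal/mol) but less than twice as far; these numbers leave aside how near the continuum model comes to the truth.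

Worked on this pair: a move of 0.1 kcal/mol, within the 0.7 kcal/mol that eight of ten keep; the order of the two holds, with the 3-nitrophenyl member the lower in the gas phase as in the conductor-like model of acetonitrile.

How often such an estimate holds was counted on some computed cases of the class; for further cases it may hold less often.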